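Which bonds have to be made, and between which atoms, in this reaction: `C[c:5]1[n:9][n:4][cH:1][n:3][n:11]1.CCC[CH:6]=[CH2:8]>>CCC[C@@H:6]1[C@@H:1]2[N:4]=[N:9][C@@:5](C)([N:11]=[N:3]2)[CH2:8]1`?

As drawn, from left to right, this step is a Diels-Alder reaction of an azine with an alkene.

Two new bonds have to form, C5-C8 and C1-C6. Each one joins a carbon of the azine to a carbon of the alkene. And what has to be broken? No bond is lost outright; seven bonds change their order instead, and we will come to those once you know the atoms.

Look at the azine, `C[c:5]1[n:9][n:4][cH:1][n:3][n:11]1`. It is a six-membered ring of four nitrogens and two carbons, and those two carbons are C1 and C5. Go round the ring from C5 and you meet N9, N4, C1, N3 and N11, and then you are back at C5. Two paths therefore link C1 and C5, each through two nitrogens: N9 and N4 on one side, N3 and N11 on the other.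

What do the two carbons carry? C5 bears a methyl group, and C1 bears a hydrogen. The four nitrogens carry nothing.

Now the alkene, `[CH2:8]=[CH:6]CCC`. Its double bond lies between C6 and C8. C8 is the methylene end, with two hydrogens. C6 carries one hydrogen and a propyl chain.

So which group meets which? The new bond C5-C8 links the methyl-bearing carbon of the azine to the methylene end of the alkene. The new bond C1-C6 links the hydrogen-bearing carbon of the azine to the propyl-bearing carbon of the alkene.

What becomes of the remaining bonds? C8-C6 drops to a single bond. In the ring, C5-N9, C5-N11, N3-C1 and N4-C1 each drop to a single bond. N9-N4 rises to a double bond, and N11-N3 rises to a double bond.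

Where does that leave you in the product, `CCC[C@H:6]1[CH2:8][C@:5]2(C)[N:11]=[N:3][C@H:1]1[N:4]=[N:9]2`? C1 and C5 are now bridgeheads, and three bridges of two atoms each run between them: N4 and N9, N3 and N11, C6 and C8. C5 keeps its methyl group and C1 keeps its hydrogen. The propyl chain stays on C6, which is bonded to C1, and the methylene carbon C8 is bonded to C5.

A bond's progress is the share made of its change in Wiberg bond order from end to end of the path; the energies, electronic, in the gas phase, at B3LYP-D3(BJ)/def2-SVP, count from the complex of the two partners.

This step's barrier is 14.8 kcal/mol and its reaction energy -17.5 kcal/mol.

The saddle point in numbers: C5-C8 2.13 Å (bond order 0.38) and C1-C6 2.16 Å (bond order 0.35).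

At the saddle point the two forming bonds have come 39% of their way on the mean; its class, 210 steps computed alike, has a median of 42%, with eight of ten from 39% to 44%: this step lies at the lower edge of that span, within a point of its end.

These steps split at their median reaction energy, -7.0 kcal/mol: the more downhill half has its saddle points at a median of 41%, the other half at 43%: in this class the bonds have come less far at the saddle points of the more downhill steps; this step is of the more downhill half.

Its class beside two others computed alike, in the order of their median reaction energies; each gives that median and the median of how far the bonds have come at the saddle points: 233 steps of the kind a 1,3-dipolar cycloaddition of a diazo compound to an alkyne: -44.0 kcal/mol, 27%; 94 steps of the kind a six-electron ring closure of a dienylketene to a cyclohexa-2,4-dienone: -28.2 kcal/mol, 28%; this step's own class, 210 steps: -7.0 kcal/mol, 42%.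

Within 3 points of the median of this step's class: there lie eight of ten or more of its steps, and so much a next step of the class has to allow for; less far the more downhill that next step is. At the more reliable ωB97M-V/def2-TZVP the median reaction energy for this step's class would be about -13 kcal/mol in place of -7.0 kcal/mol.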